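The ring of atoms in which the bonds change can be read from the reaction as drawn, `COC/[CH:4]=[CH:9]/[CH:2]=[CH2:8].c1coc([CH:3]=[O:7])n1>>COC[C@@H:4]1[CH:9]=[CH:2][CH2:8][C@@H:3](c2ncco2)[O:7]1`. The step drawn here, read from left to right, is a hetero-Diels-Alder reaction of a diene with a heterodienophile. On the left, C4, C9, C2 and C8 form an open chain of four carbons with double bonds C9-C4 and C8-C2; C8 is a methylene end, and C4 carries the methoxymethyl group. The other molecule contributes C3 and O7, the carbon and oxygen of an aldehyde group, with C3 attached to an oxazole ring at the carbon between its oxygen and nitrogen. Two bonds form, C8-C3 and C4-O7. C2-C9 rises to a double bond, C8-C2 and C9-C4 drop to single bonds, and C3-O7 drops to a single bond. At the transition state the reacting atoms form a ring of six atoms, and the shape is exo.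

How high is the barrier of this one saddle point? From which starting point is it counted? And what becomes of the number when the level of theory changes on unchanged geometries?

The convention comes before any value: the setting, unless another is named: electronic energy, ωB97M-V/def2-TZVP//B3LYP-D3(BJ)/def2-SVP, the gas phase, with a barrier measured from the separated molecules. On this convention the step has a barrier that comes to 20.9 kcal/mol in electronic energy above the separated molecules at ωB97M-V/def2-TZVP//B3LYP-D3(BJ)/def2-SVP in the gas phase. The two partners also form a complex, the minimum at the reactant end of the path, and this minimum is a starting point of its own. From it the saddle point carries a barrier that comes to 21.9 kcal/mol in electronic energy above the complex of the two partners at ωB97M-V/def2-TZVP//B3LYP-D3(BJ)/def2-SVP in the gas phase. What separates the two starting points at the level that supplied the geometries? Counted from the complex of the two partners the barrier in electronic energy at B3LYP-D3(BJ)/def2-SVP in the gas phase is 3.7 kcal/mol higher than counted from the separated molecules. Keep basis-set superposition in mind: with a double-zeta basis, partners that sit close use each other's basis functions, so the complex and the saddle point both come out a few kcal/mol too low relative to the separated molecules.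

The second variable is the level of theory, with every structure held fixed. Level after level on the same structures (the saddle point and the minima on both sides, from B3LYP-D3(BJ)/def2-SVP), the barrier in electronic energy above the separated molecules in the gas phase reads 15.1 kcal/mol at B3LYP-D3(BJ)/def2-SVP, 21.1 kcal/mol at M06-2X/def2-TZVP, 18.7 kcal/mol at ωB97X-D/def2-SVP, 22.9 kcal/mol at ωB97X-D/def2-TZVP and 20.9 kcal/mol at ωB97M-V/def2-TZVP. Going from B3LYP-D3(BJ)/def2-SVP to M06-2X/def2-TZVP//B3LYP-D3(BJ)/def2-SVP, in electronic energy in the gas phase, raises the barrier, counted from the separated molecules, by 6.0 kcal/mol. In that comparison, going from B3LYP-D3(BJ)/def2-SVP to ωB97X-D/def2-SVP//B3LYP-D3(BJ)/def2-SVP, in electronic energy in the gas phase, raises the barrier, counted from the separated molecules, by 3.6 kcal/mol. Likewise, going from B3LYP-D3(BJ)/def2-SVP to ωB97X-D/def2-TZVP//B3LYP-D3(BJ)/def2-SVP, in electronic energy in the gas phase, raises the barrier, counted from the separated molecules, by 7.8 kcal/mol.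

Where does the step lead? The product `COC[C@@H:4]1[CH:9]=[CH:2][CH2:8][C@@H:3](c2ncco2)[O:7]1` is a ring of six atoms, five carbons and O7, with C2-C9 as its double bond, the oxazole ring on C3 and the methoxymethyl group on C4. The step has a reaction energy that comes to -22.2 kcal/mol in electronic energy between the minima at the two ends of the path at B3LYP-D3(BJ)/def2-SVP in the gas phase. The path ends with a reaction energy that comes to -26.9 kcal/mol in electronic energy between the minima at the two ends of the path at ωB97M-V/def2-TZVP//B3LYP-D3(BJ)/def2-SVP in the gas phase.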